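At the reactant end of the path stand the two partners with all their bonds as drawn: the ketene `O=[C:9]=[CH2:7]` and the alkyne `C[C:5]#[C:6]C(F)F`. The whole step, with labels on the reacting atoms, reads `O=[C:9]=[CH2:7].C[C:5]#[C:6]C(F)F>>C[C:5]1=[C:6](C(F)F)[CH2:7][C:9]1=O`. As drawn, from left to right, this step is a [2+2] cycloaddition of a ketene with an alkyne to a cyclobutenone.

In the ketene, C9 carries the oxygen and is doubly bonded to the methylene carbon C7. In the alkyne, a triple bond joins C5, which bears a methyl group, to C6, which bears a difluoromethyl group. The drawing fixes which carbon meets which: C7-C6 forms on one side and C9-C5 forms on the other, so two bonds form. The product `C[C:5]1=[C:6](C(F)F)[CH2:7][C:9]1=O` holds a four-membered ring with one carbonyl group and one ring double bond. C7-C9 drops to a single bond, and the link C5-C6 appears there as a double bond. In the product, C7 remains a methylene group joined to C6 and C9, the oxygen remains on C9, the methyl group remains on C5, and the difluoromethyl group remains on C6. Every atom of both partners ends up in this one molecule.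

Energies and bond orders now enter the account. Unless something else is named, an energy here is an electronic energy at B3LYP-D3(BJ)/def2-SVP in the gas phase, and a barrier is counted from the complex of the two partners. The bond orders are of Wiberg's kind, in the IAO basis.

The atoms to watch are the pair C9 and C5 and the pair C7 and C6. On the computed path, 24% into the stretch of the path in which the bonds change, the electronic energy at B3LYP-D3(BJ)/def2-SVP in the gas phase stands at 27.3 kcal/mol above the complex of the two partners; C7-C6 is 2.57 Å long (bond order 0.10), C9-C5 is 1.95 Å long (0.32).

Where does the transition state lie? The transition state lies at 40% of the stretch of the path in which the bonds change. How high does the path reach there? The calculation gives a barrier of 30.9 kcal/mol in electronic energy above the complex of the two partners at B3LYP-D3(BJ)/def2-SVP in the gas phase. Beside it stands a barrier of 34.6 kcal/mol in electronic energy above the complex of the two partners at ωB97M-V/def2-TZVP//B3LYP-D3(BJ)/def2-SVP in the gas phase.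

Do C7-C6 and C9-C5 change together or one after the other? Along the path C7-C6 lags behind C9-C5. In terms of progress along the stretch, C9-C5 reaches half of its change at 35% of the stretch of the path in which the bonds change, and C7-C6 reaches half of its change at 55% of that stretch. The path runs in one stage.

On the far side of the barrier, the pair of bonds to look at is again C7-C6 and C9-C5. In the calculation, 99% into the stretch of the path in which the bonds change, the electronic energy at B3LYP-D3(BJ)/def2-SVP in the gas phase stands at 8.3 kcal/mol below the complex of the two partners; C7-C6 is 1.67 Å long (bond order 0.91), C9-C5 is 1.49 Å long (0.98). At 99% of that stretch the path is not yet at its end: the energy there lies 28.7 kcal/mol above the minimum at the product end of the path. The step as a whole has a reaction energy in electronic energy between the minima at the two ends of the path at B3LYP-D3(BJ)/def2-SVP in the gas phase that comes to -37.0 kcal/mol.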